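`OC[C@@H:2]1[O:8][CH2:9]1`

Three bonds carry this step. C2-C9 breaks, C2-H2 breaks, and C9-H2 forms. The starting material is `OC[C@H:2]1[CH2:9][O:8]1`, a three-membered ring of C2, O8 and C9 with a hydroxymethyl group on C2. In the drawn product `[CH3:9][O+:8]=[C-:2]CO`, C9 has picked up H2 and sits as a methyl group on O8, while C2 keeps only O8 and the hydroxymethyl carbon as neighbours. The labelled equation is `OC[C@@H:2]1[O:8][CH2:9]1>>OC[C-:2]=[O+:8][CH3:9]`. The hydrogen hops between two carbons that are bonded to each other at the start, so the reacting atoms C2, H2 and C9 make a triangle.

What would one expect from the structures alone? The forecaster reasoned that two bonds are given up and only one new bond is gained, and that the help from the oxygen next to C2 and from opening the small ring should not pay for that. The barrier should therefore stand well above what ordinary steps cost. The forecaster also reasoned that such a costly step should have a transition state that looks like the product: H2 should already sit close to C9, only somewhat beyond a normal bond length, while its link to C2 should be considerably stretched. By fractional change in bond order, the new bond to C9 should then be further along than the old bond to C2.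

Now to the geometry, which comes from B3LYP-D3(BJ)/def2-SVP in the gas phase. The saddle point shows C9-H2 at 1.24 Å and C2-H2 at 1.42 Å and C2-C9 at 1.84 Å at the transition state. On the new bond, the forecast of 1.28 Å for C9-H2 came out 0.04 Å too long, which counts as a hit. On the old one, the forecast of 1.42 Å for C2-H2 came out exactly right, which counts as a hit.

How far has each bond come? By bond order, C9-H2 has come 57% of the way from its reactant to its product Wiberg bond order, and C2-H2 has come 63% of the way from its reactant to its product Wiberg bond order. For the ring bond, C2-C9 has come 57% of the way from its reactant to its product Wiberg bond order. On the comparison of the two, the blind forecast that C9-H2 would be further along than C2-H2 at the transition state has the numbers leaning against it: they put C2-H2 ahead, though not by enough on every measure for a firm call. As for where the saddle point lies between the two ends, this is a central transition state.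

What moves at the top? The calculation gives a single imaginary frequency of 770i cm-1, and C2-H2 makes up 66% of the motion in the imaginary mode.

That leaves the price. At this level the climb comes out as a barrier of 77.4 kcal/mol in electronic energy above the minimum at the reactant end of the path, and the step ends at a reaction energy of 47.9 kcal/mol in electronic energy. On the height, the forecast of 70.0 kcal/mol for the barrier in electronic energy came out 7.4 kcal/mol too low.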